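What can the drawing itself vouch for? It carries this step: `COC(=O)[C:3]#[N+:8][S-:2].FC(F)(F)[C:6]#[CH:5]>>COC(=O)[c:3]1[n:8][s:2][cH:5][c:6]1C(F)(F)F`. On the left, C3 bears the ester group and is triply bonded to N8, which carries the formal positive charge; S2, bonded to N8, carries the formal negative charge. In the alkyne, C6 bears the trifluoromethyl group and C5 bears a hydrogen. On the right, C3, N8, S2, C5 and C6 stand in one five-membered ring, with the ester group and the trifluoromethyl group on neighbouring ring carbons. Two bonds form, C3-C6 and S2-C5. The bonds C3-N8 and C6-C5, both triple on the left, lie inside that ring on the right.

As drawn, from left to right, this step is a 1,3-dipolar cycloaddition of a nitrile sulfide to an alkyne.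

What has to be known next is the height of the barrier, and a height belongs to a level. The saddle point and the minima on both sides were optimised at B3LYP-D3(BJ)/def2-SVP, and every other level is a single point on those geometries. Two questions stay open. What barrier and reaction energy does each level give? How far does each barrier stand from the one at the geometry's own level?

Energies are given in electronic energy at B3LYP-D3(BJ)/def2-SVP in the gas phase, unless something else is named, and a barrier is counted from the separated molecules. The calculation finds a barrier in electronic energy above the separated molecules at B3LYP-D3(BJ)/def2-SVP in the gas phase that comes to 2.5 kcal/mol. For the whole step it has a -89.1 kcal/mol reaction energy in electronic energy between the separate, relaxed molecules of the two sides at B3LYP-D3(BJ)/def2-SVP in the gas phase.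

A sceptic changes one thing at a time, and the basis set comes up for questioning now. Take B3LYP-D3(BJ)/6-31G(d), whose functional is that of the geometry's own level. The saddle point there carries a barrier in electronic energy above the separated molecules at B3LYP-D3(BJ)/6-31G(d)//B3LYP-D3(BJ)/def2-SVP in the gas phase that comes to 2.5 kcal/mol. The two sides of the step come with a -90.4 kcal/mol reaction energy in electronic energy between the separate, relaxed molecules of the two sides at B3LYP-D3(BJ)/6-31G(d)//B3LYP-D3(BJ)/def2-SVP in the gas phase. Going from B3LYP-D3(BJ)/def2-SVP to B3LYP-D3(BJ)/6-31G(d)//B3LYP-D3(BJ)/def2-SVP, in electronic energy in the gas phase, moves the barrier, counted from the separated molecules, by 0.0 kcal/mol, which counts as about the same.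

Does another basis set with that functional give another answer? The single point at B3LYP-D3(BJ)/def2-TZVP brings a barrier in electronic energy above the separated molecules at B3LYP-D3(BJ)/def2-TZVP//B3LYP-D3(BJ)/def2-SVP in the gas phase that comes to 6.1 kcal/mol. For the two sides it brings a -85.8 kcal/mol reaction energy in electronic energy between the separate, relaxed molecules of the two sides at B3LYP-D3(BJ)/def2-TZVP//B3LYP-D3(BJ)/def2-SVP in the gas phase. Going from B3LYP-D3(BJ)/def2-SVP to B3LYP-D3(BJ)/def2-TZVP//B3LYP-D3(BJ)/def2-SVP, in electronic energy in the gas phase, raises the barrier, counted from the separated molecules, by 3.6 kcal/mol.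

The two remaining levels name a different functional, and each has to be questioned in its own right. The saddle point at M06-2X/6-311+G(d,p) carries a barrier in electronic energy above the separated molecules at M06-2X/6-311+G(d,p)//B3LYP-D3(BJ)/def2-SVP in the gas phase that comes to 6.2 kcal/mol. The step as a whole comes with a -90.9 kcal/mol reaction energy in electronic energy between the separate, relaxed molecules of the two sides at M06-2X/6-311+G(d,p)//B3LYP-D3(BJ)/def2-SVP in the gas phase. Going from B3LYP-D3(BJ)/def2-SVP to M06-2X/6-311+G(d,p)//B3LYP-D3(BJ)/def2-SVP, in electronic energy in the gas phase, raises the barrier, counted from the separated molecules, by 3.7 kcal/mol.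

What does the last level say, with its own basis set? The calculation at M06-2X/def2-TZVP has a barrier in electronic energy above the separated molecules at M06-2X/def2-TZVP//B3LYP-D3(BJ)/def2-SVP in the gas phase that comes to 7.7 kcal/mol. Between the two sides stands a -91.8 kcal/mol reaction energy in electronic energy between the separate, relaxed molecules of the two sides at M06-2X/def2-TZVP//B3LYP-D3(BJ)/def2-SVP in the gas phase. Going from B3LYP-D3(BJ)/def2-SVP to M06-2X/def2-TZVP//B3LYP-D3(BJ)/def2-SVP, in electronic energy in the gas phase, raises the barrier, counted from the separated molecules, by 5.2 kcal/mol.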